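In `CC(C)[C@:4]1(C)[CH:9]=[CH:8][S:3]1>>CC(C)/[C:4](C)=[CH:9]/[CH:8]=[S:3]`, the ring carbon C4 carries an isopropyl group and a methyl group and is a stereocentre, its neighbour C9 carries one hydrogen, and C8, bonded to sulfur, carries one hydrogen as well. S3 carries no substituent. As drawn, from left to right, this step is a four-electron ring opening of a 2H-thiete. The reactant `CC(C)[C@:4]1(C)[CH:9]=[CH:8][S:3]1` is a four-membered ring of S3, C4, C9 and C8 whose one double bond joins C8 and C9. S3-C4, the single bond between sulfur and the substituted carbon, is the one bond that breaks, and the ring opens there. C8-C9 drops to a single bond, S3-C8 rises to a double bond, and C9-C4 rises to a double bond. The product `C/[C:4](=[CH:9]\[CH:8]=[S:3])C(C)C` is an open chain with sulfur at one end, bonded to C8 alone, and C4, a stereocentre no longer, bears the isopropyl and methyl groups at the other end. One level throughout, B3LYP-D3(BJ)/def2-SVP, geometries and harmonic frequencies included; 298.15 K, an ideal gas at 1 atm; in this class one molecule passes through the saddle point; each barrier is taken from the reactant at its lowest located minimum. Three terms lead from the electronic barrier to the free energy of activation: zero-point energy, thermal enthalpy, and minus the temperature times the entropy, each as a change. For this step the calculation gives 23.3 kcal/mol in electronic energy and 22.0 kcal/mol in free energy: its correction is -1.3 kcal/mol. One molecule keeps its translation and nearly all its rotation: the entropy term alone comes to -0.2 kcal/mol. The corrections of 106 counted steps of the class have a median of -1.2 kcal/mol; four fifths lie from -1.9 kcal/mol to -0.5 kcal/mol; the step told here lies inside that range. Take 1.2 kcal/mol off a further step's electronic barrier to estimate its barrier in free energy; of the class's counted steps at least four in five lay within the margin, 0.7 kcal/mol. Checked on this step itself: 22.1 kcal/mol from the rule, 22.0 kcal/mol from the calculation, a distance of 0.1 kcal/mol, inside the margin.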